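Look at `COC[C:8](=[CH2:5])[CH2:6][N+:2](C)(C)[O-:3]>>COC[C:8]([CH2:5][O:3][N:2](C)C)=[CH2:6]`: C5-O3 has to be made and C6-N2 has to be broken. As drawn, from left to right, this step is a [2,3]-Meisenheimer rearrangement of an allylic amine oxide.

You read the left side first, so what stands there? It is a neutral molecule that carries two formal charges. N2 bears the positive charge and has four partners: two methyl groups, O3 and the methylene carbon C6. O3 bears the negative charge and is bonded to N2 alone. C6 links N2 to C8, and C8 is an alkene carbon, joined by its double bond to the methylene end C5. C8 also carries a methoxymethyl group and has no hydrogen. How are the two reacting ends connected on this side? The path from O3 to C5 runs through N2, C6 and C8.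

Now, what do you find on the right? You find a molecule with no formal charges at all. O3 is bonded to both C5 and N2, and the uncharged N2 has three partners: O3 and the two methyl groups. C5-C8 drops to a single bond, C8-C6 rises to a double bond, and C6 is the methylene end on this side.

The comparison is of electronic energies in the gas phase; each reaction energy is taken between the reactant and the product, each at its lowest located minimum; the geometries come from B3LYP-D3(BJ)/def2-SVP and stay the same at both levels. This step's reaction energy reads -14.9 kcal/mol at B3LYP-D3(BJ)/def2-SVP and -11.2 kcal/mol at ωB97M-V/def2-TZVP: the reaction energy shifts by +3.7 kcal/mol. For this class (91 counted steps), shifts run from +1.3 kcal/mol to +4.1 kcal/mol in eight cases of ten, with a median of +3.3 kcal/mol; among those counted, this step lies inside that span. For a further step of this class, the reaction energy at ωB97M-V/def2-TZVP is estimated as the one at B3LYP-D3(BJ)/def2-SVP plus 3.3 kcal/mol, usually to within 2.0 kcal/mol, that span's farthest reach from its median; the margin is on the shift between the two levels alone, not on how accurate either level is; the margin, 2.0 kcal/mol, is more than half of the median's 3.3 kcal/mol: the rule tells which way the reaction energy shifts rather than by how much. Applied to this step, the rule turns -14.9 kcal/mol into -11.6 kcal/mol (plus 3.3 kcal/mol), where ωB97M-V/def2-TZVP gives -11.2 kcal/mol; the two values lie 0.4 kcal/mol apart, inside the margin; the rule aside, 3.7 kcal/mol separates the value at B3LYP-D3(BJ)/def2-SVP from the value at ωB97M-V/def2-TZVP.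

How often such an estimate holds was counted on some computed cases of the class; for further cases it may hold less often.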